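As drawn in `O=[CH:8]O.N=[C:9]=[NH:4]>>[H]/N=[C:9](/[NH2:4])[C:8](=O)O`, C8 of formic acid carries a carbonyl oxygen, a hydroxyl group and H8, and C9 of carbodiimide carries two nitrogens, N4 and an unlabelled one, each joined to C9 by a double bond and each bearing one hydrogen. The bonds that change in this step: a carbon-carbon bond forms, a hydrogen-nitrogen bond forms, a carbon-hydrogen bond breaks and a carbon-nitrogen double bond becomes a single bond; the members of its class, steps that start from two molecules, drawn from a public data set and recomputed here, share this pattern. The class takes in which changing bonds share an atom and leaves out all else in a structure; in size the members go up to 10 non-hydrogen atoms. Formic acid is a carboxylic acid with a single carbon, and the hydrogen that reacts is H8, the one on that carbon. Carbodiimide is here the parent compound: a chain of nitrogen, carbon and nitrogen with only hydrogen on its ends. The atoms it brings to the reaction are its central carbon C9 and one end, N4. C8-H8 breaks, and H8 goes to N4, where the new N4-H8 bond forms. The new C8-C9 bond joins the two molecules into one, and C9-N4 drops to a single bond. At the saddle point C8, C9, N4 and H8 form a ring of four atoms. In the product C8 bears C9 in the place of H8; C9 bears C8, the amino group at N4, which now carries the former H8 and its own hydrogen, and the other nitrogen, still doubly bonded. Geometries from B3LYP-D3(BJ)/def2-SVP; on them electronic energies in the gas phase, barriers from the separated molecules. At M06-2X/def2-TZVP this step's barrier is 69.2 kcal/mol, at ωB97M-V/def2-TZVP 67.8 kcal/mol: a move by -1.4 kcal/mol. Eight of ten of the 76 steps of its class computed alike show a move between -1.6 kcal/mol and +0.5 kcal/mol, with a median of -0.9 kcal/mol: this step lies inside that span. The class's median move, -0.9 kcal/mol, is smaller than the allowance, so it is the allowance that counts; the barrier at ωB97M-V/def2-TZVP of a next step computed alike is estimated by its barrier at M06-2X/def2-TZVP with the class's median added, give or take 1.4 kcal/mol: of the steps counted, eight of ten or more bear that out. Taken as it is, this step's barrier at M06-2X/def2-TZVP misses the one at ωB97M-V/def2-TZVP by 1.4 kcal/mol; the class's median added gives a sum of 68.3 kcal/mol, 0.5 kcal/mol away: within the allowance. This step belongs to the 76 steps counted.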